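`CC(C)c1cc[c:6](-[c:8]2[n:4][o:2][c:1](=O)[o:9]2)cc1`

A: On C8 sits an aryl ring, joined through C6, with an isopropyl group at the ring position opposite C6. C8 also carries N4 and O9, and N4 is bonded to O2. O2 and O9 are both bonded to C1, which carries the carbonyl oxygen. That closes a five-membered ring.

B: Write out the whole change.

A: The step as drawn is `CC(C)c1cc[c:6](-[c:8]2[n:4][o:2][c:1](=O)[o:9]2)cc1>>CC(C)c1cc[c:6]([N:4]=[C:8]=[O:9])cc1.O=[C:1]=[O:2]`. 

The step drawn here, read from left to right, is a loss of carbon dioxide from a dioxazolone to an isocyanate (the Lossen type).

B: Which bonds have to change?

A: C6-N4 forms, so the aryl ring ends up on nitrogen. C6-C8 breaks, N4-O2 breaks and C1-O9 breaks. C8-O9 rises to a double bond, and so does O2-C1. The carbon dioxide on the right holds C1 and O2, and the isocyanate holds N4, C8 and O9.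

B: Where was the saddle point located?

A: The saddle point and the minima on both sides were optimised at B3LYP-D3(BJ)/def2-SVP, in gas phase. Every other level here is a single point on those geometries.

B: Then two questions stay open. How high is the barrier for this step, and how far does that number differ from level to level?

A: Energies are given in electronic energy at B3LYP-D3(BJ)/def2-SVP in the gas phase, unless something else is named, and a barrier is counted from the reactant at its lowest located minimum. The calculation finds a barrier in electronic energy above the reactant at its lowest located minimum at B3LYP-D3(BJ)/def2-SVP in the gas phase that comes to 42.0 kcal/mol. The step as a whole has a reaction energy of -40.3 kcal/mol in electronic energy between the separate, relaxed molecules of the two sides at B3LYP-D3(BJ)/def2-SVP in the gas phase.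

B: Change the basis set alone. What comes of B3LYP-D3(BJ)/6-31G(d)?

A: This single point carries a barrier in electronic energy above the reactant at its lowest located minimum at B3LYP-D3(BJ)/6-31G(d)//B3LYP-D3(BJ)/def2-SVP in the gas phase that comes to 40.9 kcal/mol. Beside it stands a reaction energy of -35.0 kcal/mol in electronic energy between the separate, relaxed molecules of the two sides at B3LYP-D3(BJ)/6-31G(d)//B3LYP-D3(BJ)/def2-SVP in the gas phase. Set against B3LYP-D3(BJ)/def2-SVP, B3LYP-D3(BJ)/6-31G(d)//B3LYP-D3(BJ)/def2-SVP lowers the barrier, counted from the reactant at its lowest located minimum, by 1.2 kcal/mol, both in electronic energy in the gas phase.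

B: And what of B3LYP-D3(BJ)/def2-TZVP?

A: Here the saddle point has a barrier in electronic energy above the reactant at its lowest located minimum at B3LYP-D3(BJ)/def2-TZVP//B3LYP-D3(BJ)/def2-SVP in the gas phase that comes to 37.6 kcal/mol. The two sides are separated by a reaction energy of -44.0 kcal/mol in electronic energy between the separate, relaxed molecules of the two sides at B3LYP-D3(BJ)/def2-TZVP//B3LYP-D3(BJ)/def2-SVP in the gas phase. Set against B3LYP-D3(BJ)/def2-SVP, B3LYP-D3(BJ)/def2-TZVP//B3LYP-D3(BJ)/def2-SVP lowers the barrier, counted from the reactant at its lowest located minimum, by 4.4 kcal/mol, both in electronic energy in the gas phase.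

B: Now another functional on the basis set of the optimisation. What does ωB97X-D/def2-SVP give?

A: The same saddle point now carries a barrier in electronic energy above the reactant at its lowest located minimum at ωB97X-D/def2-SVP//B3LYP-D3(BJ)/def2-SVP in the gas phase that comes to 49.2 kcal/mol. For the two sides, the single points yield a reaction energy of -39.2 kcal/mol in electronic energy between the separate, relaxed molecules of the two sides at ωB97X-D/def2-SVP//B3LYP-D3(BJ)/def2-SVP in the gas phase. Set against B3LYP-D3(BJ)/def2-SVP, ωB97X-D/def2-SVP//B3LYP-D3(BJ)/def2-SVP raises the barrier, counted from the reactant at its lowest located minimum, by 7.2 kcal/mol, both in electronic energy in the gas phase.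

B: One level remains, and it differs from the optimisation level in both functional and basis set. What does M06-2X/def2-TZVP give?

A: Its single point on the saddle point yields a barrier in electronic energy above the reactant at its lowest located minimum at M06-2X/def2-TZVP//B3LYP-D3(BJ)/def2-SVP in the gas phase that comes to 49.7 kcal/mol. The step then has a reaction energy of -38.7 kcal/mol in electronic energy between the separate, relaxed molecules of the two sides at M06-2X/def2-TZVP//B3LYP-D3(BJ)/def2-SVP in the gas phase. Set against B3LYP-D3(BJ)/def2-SVP, M06-2X/def2-TZVP//B3LYP-D3(BJ)/def2-SVP raises the barrier, counted from the reactant at its lowest located minimum, by 7.7 kcal/mol, both in electronic energy in the gas phase.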